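The forecaster could see the two drawn reactants, the two products, the list of bonds that change, and the method and medium to be used; it could see no energy, no length and no bond order from the calculation. The reaction is `O=[CH:2][O-:1].C[CH2:3][F:4]>>C[CH2:3][O:1][CH:2]=O.[F-:4]`. As drawn, an anionic oxygen of a formate ion meets a primary carbon that carries a fluorine, a methyl group and two hydrogens. O1-C3 forms, C3-F4 breaks, and the negative charge ends on a free fluoride ion while the organic product is an ethyl ester. For naming, partner A is `O=[CH:2][O-:1]`, which bears O1 and C2, and partner B is `C[CH2:3][F:4]`, which bears C3 and F4.

The forecaster reasoned that the attacking anion is delocalised and only moderately basic. It thought the leaving group a poor one, since the bond from carbon to fluorine was thought to be short and strong and the departing ion small and hard. In the forecaster's view the medium would leave the anion fairly reactive, but the cost of stretching the breaking bond should decide the height of the barrier. The forecaster expected that barrier, counted from the complex of ion and molecule, to exceed what heavier halides would give. For the geometry it pictured a trigonal bipyramid at the central carbon, and the entering and leaving atoms should lie on its axis. The forecaster argued that a poor leaving group and a weak nucleophile would require the old bond to stretch considerably before the new bond is well formed. The breaking bond should therefore be well elongated, and the forming bond was expected to remain longer than a normal single bond. The forecaster judged that the old bond would be stretched proportionally more than the new one is compressed, so it concluded that the transition state would be late.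

The optimised saddle point has a single imaginary frequency of 518i cm-1, and the three atoms on the axis make an angle O1-C3-F4 of 166° at the transition state. The new bond starts the comparison, the computed structure showing O1-C3 measuring 2.02 Å at the transition state. On this distance, the forecast of 2.00 Å for O1-C3 came out 0.02 Å too short, which counts as a hit. The old bond is found with C3-F4 measuring 1.42 Å at the reactant end of the path, and the saddle point has C3-F4 measuring 1.97 Å at the transition state. The forecast of 1.90 Å for C3-F4 came out 0.07 Å too short, which counts as a hit.

How much bonding do these lengths carry? A convention is needed: by bond order is meant the Wiberg bond order in the IAO basis, by charge the IAO charge, at B3LYP-D3(BJ)/ma-def2-SVP (with p functions on hydrogen). The analysis assigns a bond order of 0.36 for O1-C3 at the transition state and a bond order of 0.33 for C3-F4. Expressed as progress, O1-C3 has covered 40% of the way to its product bond order, and C3-F4 has covered 60% of the way to its product bond order. Averaged, the two forming and breaking bonds have made 50% of their change in bond order on average. As to the position along the path, the blind forecast that the transition state would be late does not hold: the transition state is central.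

The height remains, and it too needs its convention: energies are given in electronic energy at ωB97M-V/def2-TZVP//B3LYP-D3(BJ)/ma-def2-SVP (with p functions on hydrogen) in a conductor-like polarizable continuum model of acetonitrile, unless something else is named, and a barrier is counted from the complex of the two partners; the geometries were optimised in that medium too. The climb from the complex to the saddle point amounts to a barrier in electronic energy above the complex of the two partners at ωB97M-V/def2-TZVP//B3LYP-D3(BJ)/ma-def2-SVP (with p functions on hydrogen) in a conductor-like polarizable continuum model of acetonitrile that comes to 31.0 kcal/mol. For this quantity, the blind forecast of 27.0 kcal/mol for the barrier in electronic energy above the complex of the two partners at ωB97M-V/def2-TZVP//B3LYP-D3(BJ)/ma-def2-SVP (with p functions on hydrogen) in a conductor-like polarizable continuum model of acetonitrile came out 4.0 kcal/mol too low.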